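Which number is "the barrier" for `FC(F)(F)C[C:9]#[CH:4].C[B:8](C)[Cl:7]>>C[B:8](C)/[CH:4]=[C:9](/CC(F)(F)F)[Cl:7]`?

Start with the bonds. C4-B8 forms, C9-Cl7 forms and B8-Cl7 breaks, and C4-C9 is drawn triple on the left and double on the right. Cl7 leaves B8 and ends on the inner alkyne carbon C9, while B8 ends on the terminal carbon C4. The two methyl groups stay on B8, and the methylene carbon bearing the trifluoromethyl group stays on C9. The step drawn here, read from left to right, is a haloboration of an alkyne, boron and the halogen adding to one side over four centres.

One saddle point lies between the two ends of this step, and it can be quoted as several numbers, all of them correct. So put three questions to it. Which kind of energy are we quoting? From what zero do we count? Where does the step end?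

As our reference, unless something else is named, an energy here is an electronic energy at ωB97M-V/def2-TZVP on geometries from B3LYP-D3(BJ)/def2-SVP in the gas phase and a barrier is counted from the separated molecules. The saddle point of this step carries a barrier of 18.7 kcal/mol in electronic energy above the separated molecules at ωB97M-V/def2-TZVP//B3LYP-D3(BJ)/def2-SVP in the gas phase.

Now take the kinds of energy one at a time. Zero-point energy is the vibrational energy that a molecule keeps even in its lowest vibrational state. Once that term enters, the saddle point carries a barrier of 19.6 kcal/mol in electronic energy with zero-point energy above the separated molecules at ωB97M-V/def2-TZVP//B3LYP-D3(BJ)/def2-SVP in the gas phase. The enthalpy count stands at a barrier of 19.0 kcal/mol in enthalpy above the separated molecules at ωB97M-V/def2-TZVP//B3LYP-D3(BJ)/def2-SVP in the gas phase. Moving on to free energy, the calculation has a barrier of 32.3 kcal/mol in free energy (harmonic, 1 atm) above the separated molecules at ωB97M-V/def2-TZVP//B3LYP-D3(BJ)/def2-SVP in the gas phase. Changing the treatment of the low modes brings a barrier of 32.9 kcal/mol in free energy (low modes after Grimme, 1 atm) above the separated molecules at ωB97M-V/def2-TZVP//B3LYP-D3(BJ)/def2-SVP in the gas phase. The standard state is the last thing to vary along this line. Switch it, and the harmonic count becomes a barrier of 30.4 kcal/mol in free energy (harmonic, 1 M) above the separated molecules at ωB97M-V/def2-TZVP//B3LYP-D3(BJ)/def2-SVP in the gas phase. The low-mode treatment in that standard state comes to a barrier of 31.0 kcal/mol in free energy (low modes after Grimme, 1 M) above the separated molecules at ωB97M-V/def2-TZVP//B3LYP-D3(BJ)/def2-SVP in the gas phase.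

All of that started from the separated molecules. The two partners can also meet first, and that is a second place to start. Taken from there, the saddle point carries a barrier of 23.1 kcal/mol in electronic energy above the complex of the two partners at ωB97M-V/def2-TZVP//B3LYP-D3(BJ)/def2-SVP in the gas phase. The same complex and the same saddle point also give a barrier of 26.1 kcal/mol in free energy (harmonic, 1 M) above the complex of the two partners at ωB97M-V/def2-TZVP//B3LYP-D3(BJ)/def2-SVP in the gas phase.

How far apart do the two zeros lie? Counted from the complex of the two partners the barrier in electronic energy at B3LYP-D3(BJ)/def2-SVP in the gas phase is 6.8 kcal/mol higher than counted from the separated molecules. Keep basis-set superposition in mind: with a double-zeta basis, partners that sit close use each other's basis functions, so the complex and the saddle point both come out a few kcal/mol too low relative to the separated molecules.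

Where does the step lead? The step has a -7.1 kcal/mol reaction energy in electronic energy between the minima at the two ends of the path at ωB97M-V/def2-TZVP//B3LYP-D3(BJ)/def2-SVP in the gas phase. The path shows a -8.2 kcal/mol reaction energy in electronic energy between the minima at the two ends of the path at B3LYP-D3(BJ)/def2-SVP in the gas phase.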